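`[cH:1]1[cH:8][n:4][n:11][cH:3][n:6]1.C[Si](C)(C)[C:7](C)=[CH2:9]`

On the alkene, C7 carries a methyl group and a trimethylsilyl group, C9 is a bare methylene end, and the carbons of the other partner's ring each carry one hydrogen: `[cH:1]1[cH:8][n:4][n:11][cH:3][n:6]1.C[Si](C)(C)[C:7](C)=[CH2:9]>>C[Si](C)(C)[C@@:7]1(C)[C@H:3]2[N:11]=[N:4][C@H:8]([CH:1]=[N:6]2)[CH2:9]1`. That ring has six atoms, three of them nitrogen. C3 sits between N6 and N11, and C8 sits between C1 and N4. Reading across the arrow, C8-C9 and C3-C7 form as new bonds, C9-C7 drops to a single bond, N4-N11 and C1-N6 rise to double bonds, and the product is a bicycle.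

As drawn, from left to right, this step is a Diels-Alder reaction of an azine with an alkene.

From the structures one would expect the nitrogen-rich ring to be the acceptor and the alkene the donor. The forecaster reasoned that the two groups on C7 should make this alkene a somewhat better partner than ethylene. Against this, C7 would have to carry those groups past the ring nitrogen lone pairs, and that should cost energy at the transition state. The forecaster judged this pairing to be an unactivated alkene with an unactivated azine. For the overall energy, the forecaster reasoned that two new sigma bonds would pay for the lost alkene pi bond and the lost stabilisation of the ring. It thought that the azo-bridged bicycle would hand part of that gain back.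

For the numbers that follow, energies are given in electronic energy at ωB97M-V/def2-TZVP//B3LYP-D3(BJ)/def2-SVP in the gas phase, unless something else is named, and a barrier is counted from the separated molecules. The calculation arrives at a barrier of 17.5 kcal/mol in electronic energy above the separated molecules at ωB97M-V/def2-TZVP//B3LYP-D3(BJ)/def2-SVP in the gas phase. On the height of that climb, the blind forecast of 27.0 kcal/mol for the barrier in electronic energy above the separated molecules at ωB97M-V/def2-TZVP//B3LYP-D3(BJ)/def2-SVP in the gas phase was 9.5 kcal/mol too high.

Now the kind of energy. Including zero-point energy leaves a barrier of 19.4 kcal/mol in electronic energy with zero-point energy above the separated molecules at ωB97M-V/def2-TZVP//B3LYP-D3(BJ)/def2-SVP in the gas phase. Enthalpy comes next, with a barrier of 18.4 kcal/mol in enthalpy above the separated molecules at ωB97M-V/def2-TZVP//B3LYP-D3(BJ)/def2-SVP in the gas phase. Free energy then brings a barrier of 34.0 kcal/mol in free energy (harmonic, 1 atm) above the separated molecules at ωB97M-V/def2-TZVP//B3LYP-D3(BJ)/def2-SVP in the gas phase. The treatment of low modes after Grimme places each vibration's entropy between that of a harmonic oscillator and that of a free rotor, closer to the rotor the softer the vibration, and it leaves zero-point energy and enthalpy harmonic. That treatment gives a barrier of 34.0 kcal/mol in free energy (low modes after Grimme, 1 atm) above the separated molecules at ωB97M-V/def2-TZVP//B3LYP-D3(BJ)/def2-SVP in the gas phase. A change of standard state leads to a barrier of 32.1 kcal/mol in free energy (harmonic, 1 M) above the separated molecules at ωB97M-V/def2-TZVP//B3LYP-D3(BJ)/def2-SVP in the gas phase. With both changes the climb comes out as a barrier of 32.1 kcal/mol in free energy (low modes after Grimme, 1 M) above the separated molecules at ωB97M-V/def2-TZVP//B3LYP-D3(BJ)/def2-SVP in the gas phase.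

Then the method, on unchanged geometries. Keeping the structures of the saddle point and of the minima on both sides as B3LYP-D3(BJ)/def2-SVP gave them, the barrier in electronic energy above the separated molecules in the gas phase is 13.0 kcal/mol at B3LYP-D3(BJ)/def2-SVP, 13.0 kcal/mol at M06-2X/6-31G(d), 16.9 kcal/mol at M06-2X/def2-TZVP, 13.3 kcal/mol at PBE0-D3(BJ)/def2-TZVP and 17.5 kcal/mol at ωB97M-V/def2-TZVP. Taken one at a time, going from B3LYP-D3(BJ)/def2-SVP to M06-2X/6-31G(d)//B3LYP-D3(BJ)/def2-SVP, in electronic energy in the gas phase, moves the barrier, counted from the separated molecules, by 0.0 kcal/mol, which counts as about the same. Likewise, going from B3LYP-D3(BJ)/def2-SVP to PBE0-D3(BJ)/def2-TZVP//B3LYP-D3(BJ)/def2-SVP, in electronic energy in the gas phase, moves the barrier, counted from the separated molecules, by 0.4 kcal/mol, which counts as about the same. Last, going from B3LYP-D3(BJ)/def2-SVP to M06-2X/def2-TZVP//B3LYP-D3(BJ)/def2-SVP, in electronic energy in the gas phase, raises the barrier, counted from the separated molecules, by 4.0 kcal/mol.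

The step ends with a -11.6 kcal/mol reaction energy in electronic energy between the minima at the two ends of the path at ωB97M-V/def2-TZVP//B3LYP-D3(BJ)/def2-SVP in the gas phase. The calculation also shows a -5.6 kcal/mol reaction energy in electronic energy between the minima at the two ends of the path at B3LYP-D3(BJ)/def2-SVP in the gas phase. The step also has a -17.2 kcal/mol reaction energy in electronic energy between the separate, relaxed molecules of the two sides at ωB97M-V/def2-TZVP//B3LYP-D3(BJ)/def2-SVP in the gas phase. The blind forecast of -12.0 kcal/mol for the reaction energy in electronic energy between the separate, relaxed molecules of the two sides at ωB97M-V/def2-TZVP//B3LYP-D3(BJ)/def2-SVP in the gas phase was 5.2 kcal/mol too high.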